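The bonds to be made and broken stand in the drawn reaction `CC(C)C[C@H:4]([CH3:3])[N+:1](C)(C)[O-:6]>>CC(C)C[CH:4]=[CH2:3].C[N:1](C)[OH:6]`: H3-O6 forms, while H3-C3 and C4-N1 break. The step drawn here, read from left to right, is a Cope elimination. The reactant `CC(C)C[C@H:4]([CH3:3])[N+:1](C)(C)[O-:6]` is a single neutral molecule, an amine oxide with formal charges on two bonded atoms: N1 carries the positive charge and O6 the negative one. Besides O6 and C4, N1 bears two methyl groups. C4 is a stereocentre; its substituents are N1, the methyl carbon C3, one hydrogen and an isobutyl group. H3 is one of the three hydrogens on C3. On the product side stand two neutral molecules. With C4-N1 gone, the carbon chain and the nitrogen fragment are separate. H3 passes from C3 to O6. The hydroxylamine `C[N:1](C)[OH:6]` has N1 bonded to O6, which bears the former H3, and neither atom carries a formal charge. The alkene `[CH2:3]=[CH:4]CC(C)C` is terminal: C3 is its methylene end, and C4 bears one hydrogen and the isobutyl group. C3-C4 rises to a double bond. C4 is no stereocentre in the alkene. All energies are electronic energies in the gas phase; only the level of the energy changes: the geometries are those of B3LYP-D3(BJ)/def2-SVP; each reaction energy is taken between the separate, relaxed molecules of the two sides. The reaction energy of this step is 7.2 kcal/mol at M06-2X/def2-TZVP, 6.8 kcal/mol at ωB97M-V/def2-TZVP; that is a shift of -0.4 kcal/mol. Within the class, over 61 counted steps, the shift has a median of -0.4 kcal/mol, eight of ten from -0.8 kcal/mol to 0.0 kcal/mol; among those counted, this step lies inside that span. With a further step of this class in hand, take 0.4 kcal/mol off the value at M06-2X/def2-TZVP, and the result estimates its reaction energy at ωB97M-V/def2-TZVP, usually to within 0.4 kcal/mol (how far the span above reaches from its median); the margin tells how well the one level can stand in for the other in this class, not how accurate either is. Worked on this step, 7.2 kcal/mol less 0.4 kcal/mol makes 6.8 kcal/mol: the value at ωB97M-V/def2-TZVP, to the tenth.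

How often such an estimate holds was counted on some computed cases of the class; for further cases it may hold less often.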